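I read the drawing: `C[N+:9](=[CH2:2])[N-:5]C(=O)C(F)(F)F.C/[CH:3]=[CH:1]\[N+](=O)[O-]>>C[N:9]1[CH2:2][C@@H:3](C)[C@@H:1]([N+](=O)[O-])[N:5]1C(=O)C(F)(F)F`. C2 is a methylene end on N9, and N9 also carries a methyl group. N5 carries the trifluoroacetyl group. On the alkene, C3 carries a methyl group and C1 carries the nitro group. Two bonds form: C2-C3 and N5-C1. C2-N9 drops to a single bond, and C3-C1 drops to a single bond. The product ring holds five atoms. As drawn, from left to right, this step is a 1,3-dipolar cycloaddition of an azomethine imine to an alkene.

What should the structures alone suggest? The forecaster reasoned that the trifluoroacetyl group would pull the charge of N5 into the carbonyl. It thought this would stabilize the reactant and weaken N5 as a nucleophile. The barrier should then stand above that of a simple azomethine imine. The forecaster reasoned that the nitro group would lower the empty orbital of the alkene and offset part of that cost. For the overall energy, the forecaster argued that trading two pi bonds for two sigma bonds should pay strongly. It expected the lost delocalization of the dipole to reduce that gain. It expected the substituents pressed into the ring to reduce the gain further.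

Time for numbers. The setting, unless another is named: electronic energy, ωB97M-V/def2-TZVP//B3LYP-D3(BJ)/def2-SVP, the gas phase, with a barrier measured from the separated molecules. The transition state computed for this step is the exo one; the endo one lies lower in energy. The saddle point stands at a barrier of 13.2 kcal/mol at ωB97M-V/def2-TZVP//B3LYP-D3(BJ)/def2-SVP in the gas phase, in electronic energy, above the separated molecules. The blind forecast of 13.0 kcal/mol for the barrier in electronic energy above the separated molecules at ωB97M-V/def2-TZVP//B3LYP-D3(BJ)/def2-SVP in the gas phase proved 0.2 kcal/mol too low, which counts as a hit.

I take that as my base and change the kind of energy one term at a time. Zero-point energy comes next, and the climb is a barrier of 14.7 kcal/mol at ωB97M-V/def2-TZVP//B3LYP-D3(BJ)/def2-SVP in the gas phase, in electronic energy with zero-point energy, above the separated molecules. The enthalpy of activation is the difference in heat content between the saddle point and its starting point. I write down a barrier of 14.1 kcal/mol at ωB97M-V/def2-TZVP//B3LYP-D3(BJ)/def2-SVP in the gas phase, in enthalpy, above the separated molecules. Free energy brings a barrier of 29.7 kcal/mol at ωB97M-V/def2-TZVP//B3LYP-D3(BJ)/def2-SVP in the gas phase, in free energy (harmonic, 1 atm), above the separated molecules. Now the low modes: I note a barrier of 29.4 kcal/mol at ωB97M-V/def2-TZVP//B3LYP-D3(BJ)/def2-SVP in the gas phase, in free energy (low modes after Grimme, 1 atm), above the separated molecules. Now the standard state. The harmonic treatment gives a barrier of 27.8 kcal/mol at ωB97M-V/def2-TZVP//B3LYP-D3(BJ)/def2-SVP in the gas phase, in free energy (harmonic, 1 M), above the separated molecules. The Grimme treatment gives a barrier of 27.5 kcal/mol at ωB97M-V/def2-TZVP//B3LYP-D3(BJ)/def2-SVP in the gas phase, in free energy (low modes after Grimme, 1 M), above the separated molecules.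

Where does the count start? I move the zero to the complex and get a barrier of 20.7 kcal/mol at ωB97M-V/def2-TZVP//B3LYP-D3(BJ)/def2-SVP in the gas phase, in electronic energy, above the complex of the two partners. In free energy I get a barrier of 23.5 kcal/mol at ωB97M-V/def2-TZVP//B3LYP-D3(BJ)/def2-SVP in the gas phase, in free energy (harmonic, 1 atm), above the complex of the two partners. I still want the gap between the two zeros. Counted from the complex of the two partners the barrier in electronic energy at B3LYP-D3(BJ)/def2-SVP in the gas phase is 10.1 kcal/mol higher than counted from the separated molecules. One caution: in a basis of this size each partner borrows the other's basis functions once the two are close, which lowers the complex and the transition state by a few kcal/mol against the separated molecules (basis-set superposition).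

Now I go to where the step leads. The separated sides differ by a -46.9 kcal/mol reaction energy at ωB97M-V/def2-TZVP//B3LYP-D3(BJ)/def2-SVP in the gas phase, in electronic energy, between the separate, relaxed molecules of the two sides. On this overall energy, the blind forecast of -33.0 kcal/mol for the reaction energy in electronic energy between the separate, relaxed molecules of the two sides at ωB97M-V/def2-TZVP//B3LYP-D3(BJ)/def2-SVP in the gas phase proved 13.9 kcal/mol too high. The path itself shows a -36.8 kcal/mol reaction energy at ωB97M-V/def2-TZVP//B3LYP-D3(BJ)/def2-SVP in the gas phase, in electronic energy, between the minima at the two ends of the path. I also note a -32.6 kcal/mol reaction energy at B3LYP-D3(BJ)/def2-SVP in the gas phase, in electronic energy, between the minima at the two ends of the path.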